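Question: how high is the barrier of the double hydrogen transfer `C[CH2:8][OH:1].N=[C:5]=[NH:3]>>C[CH:8]=[O:1].[H]/N=[CH:5]/[NH2:3]`, and how does that number move when the same stationary points are evaluated at other levels?

The bonds change in a ring of six atoms at the saddle point: O1, H1, N3, C5, H8 and C8. The alcohol `C[CH2:8][OH:1]` carries both hydrogens that move. H1 sits on O1, and H8 sits on C8, the carbon that bears O1. In `N=[C:5]=[NH:3]` the carbon C5 is doubly bonded to N3. Reading round the ring, O1-H1 breaks and N3-H1 forms, while C8-H8 breaks and C5-H8 forms. What is left of the alcohol is `C[CH:8]=[O:1]`, in which C8-O1 rises to a double bond. The other molecule becomes `[H]/N=[CH:5]/[NH2:3]`, in which N3-C5 drops to a single bond. N3 now holds two hydrogens, and C5 holds one.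

All geometries, those of the saddle point and of the minima on both sides, were optimised at B3LYP-D3(BJ)/def2-SVP; the other levels are single points on them. Two things are open. What barrier does each level assign to this step? By how much does each differ from the geometry's own level?

A convention comes in front of the energies: unless something else is named, an energy here is an electronic energy at B3LYP-D3(BJ)/def2-SVP in the gas phase, and a barrier is counted from the separated molecules.

For the climb to the saddle point, on the geometries optimised at B3LYP-D3(BJ)/def2-SVP, the saddle point's and those of the minima on both sides, the barrier in electronic energy above the separated molecules in the gas phase comes to 26.5 kcal/mol at B3LYP-D3(BJ)/def2-SVP, 30.2 kcal/mol at B3LYP/def2-SVP, 37.3 kcal/mol at M06-2X/def2-TZVP and 37.6 kcal/mol at ωB97M-V/def2-TZVP.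

The energy change of the whole step is a separate matter. The calculation gives a -9.3 kcal/mol reaction energy in electronic energy between the separate, relaxed molecules of the two sides at B3LYP-D3(BJ)/def2-SVP in the gas phase. Next comes a -9.2 kcal/mol reaction energy in electronic energy between the separate, relaxed molecules of the two sides at B3LYP/def2-SVP//B3LYP-D3(BJ)/def2-SVP in the gas phase. Then the calculation gives a -6.1 kcal/mol reaction energy in electronic energy between the separate, relaxed molecules of the two sides at M06-2X/def2-TZVP//B3LYP-D3(BJ)/def2-SVP in the gas phase, and finally a -8.5 kcal/mol reaction energy in electronic energy between the separate, relaxed molecules of the two sides at ωB97M-V/def2-TZVP//B3LYP-D3(BJ)/def2-SVP in the gas phase.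

Now the differences in the barrier. According to the calculation, at B3LYP-D3(BJ)/def2-SVP, in electronic energy, the D3(BJ) dispersion term lowers the barrier, counted from the separated molecules, by 3.7 kcal/mol. Among the single points, going from B3LYP-D3(BJ)/def2-SVP to M06-2X/def2-TZVP//B3LYP-D3(BJ)/def2-SVP, in electronic energy in the gas phase, raises the barrier, counted from the separated molecules, by 10.8 kcal/mol. In the remaining case, going from B3LYP-D3(BJ)/def2-SVP to ωB97M-V/def2-TZVP//B3LYP-D3(BJ)/def2-SVP, in electronic energy in the gas phase, raises the barrier, counted from the separated molecules, by 11.1 kcal/mol.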